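The groups on the reacting atoms can be read from the drawing of `COC(=O)[N-:8][N+:4](C)=[CH2:9].CC[C:7]#[C:2]C>>CC[C:7]1=[C:2](C)[CH2:9][N:4](C)[N:8]1C(=O)OC`. As drawn, from left to right, this step is a 1,3-dipolar cycloaddition of an azomethine imine to an alkyne. In the azomethine imine `[CH2:9]=[N+:4](C)[N-:8]C(=O)OC`, C9 is an unsubstituted methylene end, double-bonded to N4, and N4 carries a methyl group and the formal positive charge. N4 is joined to N8, which carries the formal negative charge and a methoxycarbonyl group. The alkyne `C[C:2]#[C:7]CC` is unsymmetrical: C7 bears an ethyl group and C2 a methyl group. Two bonds form: C9-C2, which joins the methylene end to the methyl-bearing alkyne carbon, and N8-C7, which joins the nitrogen bearing the methoxycarbonyl group to the ethyl-bearing alkyne carbon. C9-N4 drops to a single bond, and C2-C7, a triple bond in the alkyne, is a double bond in the product. That product, `CC[C:7]1=[C:2](C)[CH2:9][N:4](C)[N:8]1C(=O)OC`, carries no formal charge and contains a five-membered ring made up of C7, C2, C9, N4 and N8. The barriers told here are electronic energies, all at B3LYP-D3(BJ)/def2-SVP; the zero of every barrier is the separated molecules; nothing was optimised in a solvent model: the gas-phase geometries are kept, and the energy in such a model is computed on them as they are. For this step a barrier of 7.7 kcal/mol in a conductor-like polarizable continuum model of acetonitrile stands beside one of 7.6 kcal/mol in the SMD (solvation model based on density) continuum model of acetonitrile; the shift with the change of model is -0.1 kcal/mol. Taking the 207 counted steps of the class together, the same change of model shifts the barrier by -0.7 kcal/mol in the median, and by -1.3 kcal/mol to -0.3 kcal/mol in eight of ten; this step belongs to those counted and lies above that span. As for a further step of this class, the class's rule gives that step's barrier in the SMD model of acetonitrile as the one in the conductor-like model of acetonitrile less 0.7 kcal/mol, plus or minus 0.6 kcal/mol (so far does the span reach from its median); the margin is as wide as the shift scatters in the class and says nothing of a model's accuracy; at 0.6 kcal/mol the margin is over half of the median's 0.7 kcal/mol: the rule says which way the barrier shifts rather than how far. On the present step 7.7 kcal/mol less 0.7 kcal/mol comes out at 7.0 kcal/mol, beside 7.6 kcal/mol computed in the SMD model of acetonitrile, a distance of 0.6 kcal/mol, inside the margin; the barrier in the conductor-like model of acetonitrile, left as it is, lies 0.1 kcal/mol from the value computed in the SMD model of acetonitrile: nearer than the rule's estimate; the margin goes by the span's longer side, so a step past the end that lies nearer the median may still be inside it.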